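Start with the two partners as drawn. The alkene `C[C:5](CC#N)=[CH2:3]` has a bare methylene end at C3, and C5 carries a methyl group and a cyanomethyl arm. The other partner, `C[C:2]#[N+:4][CH2-:8]`, has a methyl group on C2, N4 between C2 and C8, and only hydrogens on C8. The whole step as drawn is `C[C:2]#[N+:4][CH2-:8].C[C:5](CC#N)=[CH2:3]>>C[C:2]1=[N:4][CH2:8][C@@:5](C)(CC#N)[CH2:3]1`. Two new bonds form: C2-C3 and C8-C5. C3-C5 drops to a single bond, and C2-N4 drops from a triple to a double bond. The product `C[C:2]1=[N:4][CH2:8][C@@:5](C)(CC#N)[CH2:3]1` is a five-membered ring. C5 ends up with four carbon neighbours: C3, C8, the methyl group and the arm.

The second member swaps that arm: its alkene is `COC(=O)C[C:5](C)=[CH2:3]`, with a (methoxycarbonyl)methyl arm on C5 in place of the cyanomethyl arm. Everything else stays as it was. The varied group stands on C5, an atom that gains a bond. Inside each arm, one saturated carbon separates C5 from the cyano group or the ester group.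

From these structures the forecaster reasoned that neither group would be conjugated with the alkene. The forecaster thought the methylene in between would weaken whatever each group did. The cyano group was thought to pull harder through the bonds than the ester group, and that pull should make C5 a little more receptive to C8. The slender cyanomethyl arm should also leave the new centre at C5 a little more room. Against this, the forecaster argued that the ester arm could give a small stabilisation back through contacts with the other partner. The forecaster concluded that these effects would nearly cancel and that the two barriers would be about the same. It expected the cyanomethyl member to sit fractionally lower.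

Energies are given in electronic energy at ωB97M-V/def2-TZVP//B3LYP-D3(BJ)/def2-SVP in the gas phase and a barrier is counted from the separated molecules, unless something else is named. The blind forecast that the two barriers would come out about the same does not hold: the barrier in electronic energy above the separated molecules at ωB97M-V/def2-TZVP//B3LYP-D3(BJ)/def2-SVP in the gas phase for the (methoxycarbonyl)methyl member, 8.2 kcal/mol, is higher than that for the cyanomethyl member, 6.4 kcal/mol. On the size of the gap, the blind forecast of 0.5 kcal/mol for the gap between the two barriers in electronic energy above the separated molecules at ωB97M-V/def2-TZVP//B3LYP-D3(BJ)/def2-SVP in the gas phase came out 1.3 kcal/mol too small. Put as one number, the barrier in electronic energy above the separated molecules at ωB97M-V/def2-TZVP//B3LYP-D3(BJ)/def2-SVP in the gas phase of the (methoxycarbonyl)methyl member lies 1.8 kcal/mol above that of the cyanomethyl member.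

Next come the transition states. The charges are IAO charges and the bond orders are of Wiberg's kind, in the IAO basis, at B3LYP-D3(BJ)/def2-SVP. The varied arm stands on C5. The bond to ask about is C8-C5, beside C2-C3 at the other alkene carbon. C2-C3 and C8-C5 are about equally far along at the transition state of the cyanomethyl member. Turning to the other arm, at the transition state of the (methoxycarbonyl)methyl member, C2-C3 and C8-C5 are about equally far along. On the place along the path, the transition state is early in both members. Setting the two saddle points side by side, the two members are about the same in the mean share of their change in bond order that the two forming bonds have made, the charge on C2, the charge on C8, the charge on C3, the charge on C5 and the synchronicity, all at the transition state.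

Where the step ends is the remaining question. The cyanomethyl member ends with a reaction energy of -78.8 kcal/mol in electronic energy between the separate, relaxed molecules of the two sides at ωB97M-V/def2-TZVP//B3LYP-D3(BJ)/def2-SVP in the gas phase for the cyanomethyl member. The (methoxycarbonyl)methyl member ends with a reaction energy of -79.8 kcal/mol in electronic energy between the separate, relaxed molecules of the two sides at ωB97M-V/def2-TZVP//B3LYP-D3(BJ)/def2-SVP in the gas phase for the (methoxycarbonyl)methyl member. Finally, the barrier in electronic energy above the separated molecules at B3LYP-D3(BJ)/def2-SVP in the gas phase for the (methoxycarbonyl)methyl member, 5.1 kcal/mol, is higher than that for the cyanomethyl member, 3.2 kcal/mol.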